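What barrier does the calculation give for the step `[H]/[N:6]=[CH:7]\C.C[C:4](=[CH:2]O)[CH3:1]>>C[C:4]([CH:2](O)[CH:7](C)[NH2:6])=[CH2:1]`, where does this step stand in its class, and what is to be allowed for on a next step of that class?

C7 of the imine `[H]/[N:6]=[CH:7]\C` carries a methyl group and a hydrogen, and N6, its partner in the carbon-nitrogen double bond, carries one hydrogen. The enol `C[C:4]([CH3:1])=[CH:2]O` has its carbon-carbon double bond between C2 and C4: C2 carries the hydroxyl group and a hydrogen, and C4 carries two methyl groups, one of which is C1, the carbon that holds H1. Neither molecule contains a ring, and no atom in the reaction bears a formal charge. By its class are meant the steps of two public data sets, computed anew, that share its pattern of bonds formed, broken and changed in order between the same elements.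

Two bonds form in this step, C2-C7 and H1-N6, and one breaks, C1-H1. Three further bonds change their order as drawn: C4-C2 drops to a single bond, C7-N6 drops to a single bond, and C1-C4 rises to a double bond. The enol carbon C2 thus joins the imine carbon C7, and H1 passes from the methyl carbon C1 to the nitrogen N6. At the saddle point the reacting atoms C1, C4, C2, C7, N6 and H1 form a ring of six atoms. The hydroxyl group on C2 and the methyl groups on C4 and C7 stay in place as drawn. New in the product are the C2-C7 bond, which links the carbon bearing the hydroxyl group to the carbon bearing the amino group, the former H1 on that amino nitrogen N6, and a methylene end at C1, doubly bonded to C4.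

Barriers from the separated molecules, in electronic energy, in the gas phase, on geometries optimised at B3LYP-D3(BJ)/def2-SVP. -7.3 kcal/mol: by so much this step's barrier moves from B3LYP/def2-SVP, 31.6 kcal/mol, to B3LYP-D3(BJ)/def2-SVP, 24.3 kcal/mol. The class's own record, 52 steps computed alike: a median move of -6.9 kcal/mol, eight of ten from -8.7 kcal/mol to -5.7 kcal/mol: this step lies inside that span. The barrier at B3LYP/def2-SVP with the class's median added came within 1.8 kcal/mol of the barrier at B3LYP-D3(BJ)/def2-SVP in eight of ten or more of these steps: allow for as much on a next step of the class. For this step the sum is 24.7 kcal/mol and the barrier at B3LYP-D3(BJ)/def2-SVP 24.3 kcal/mol: 0.4 kcal/mol apart, within the allowance; with nothing added the two barriers lie 7.3 kcal/mol apart; this step is itself among the 52 steps counted.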